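What barrier and what transition state belong to the step `C=C/[CH:7]=[N+:1](\C)[CH2-:6].C[Se][CH:2]=[CH2:5]>>C=C[C@@H:7]1[N:1](C)[CH2:6][CH2:5][C@H:2]1[Se]C`?

The forecaster could see the structures, the bonds that change, the level and the medium; it saw no number of the calculation. The step drawn here, read from left to right, is a 1,3-dipolar cycloaddition of an azomethine ylide to an alkene. Partner A is `C=C/[CH:7]=[N+:1](/[CH2-:6])C`, which bears N1, C6 and C7, and partner B is `[CH2:5]=[CH:2][Se]C`, which bears C2 and C5.

The drawn structures give the following starting point. Partner A carries a vinyl group on C7 and a methyl group on N1, and C6 is a methylene end with the formal negative charge, while N1 bears the formal positive charge. In partner B, C2 carries the selenium atom with its methyl group, and C5 is the terminal methylene. The new bonds C7-C2 and C6-C5 form and close a five-membered ring through N1. C7-N1 and C2-C5 drop to single bonds.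

The forecaster judged partner A a strong electron donor and partner B a mild acceptor. It reasoned that the filled frontier orbital of partner A should feed the empty orbital of partner B, with charge flowing from C6 toward C5. The forecaster expected the two unsubstituted ends to come close at the saddle point. C7-C2 would stay the longer forming bond, held back by a weaker electronic match and by the vinyl and selenomethyl groups on its two carbons. The forecaster reasoned that a highly reactive dipole and a strongly exothermic step should keep the barrier down. It concluded that the transition state should sit early, with both forming bonds still long.

The calculation comes first to the shape of the route: the path has a single stage. At the saddle point the optimised structure has C6-C5 measuring 2.31 Å at the transition state. The forecast of 2.20 Å for C6-C5 came out 0.11 Å too short, which counts as a hit. Between the two substituted carbons the same structure has C7-C2 measuring 2.57 Å. The forecast of 2.50 Å for C7-C2 came out 0.07 Å too short, which counts as a hit. In the finished ring the calculation has C6-C5 measuring 1.55 Å at the product end of the path and C7-C2 measuring 1.57 Å.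

Next come the energies. Barriers are counted from the separated molecules; unless something else is named they are given in electronic energy, in the gas phase, at ωB97M-V/def2-TZVP//B3LYP-D3(BJ)/def2-SVP. This step's numbers are for its exo transition state, which lies above the endo one. For the step as a whole the calculation gives a reaction energy in electronic energy between the separate, relaxed molecules of the two sides at ωB97M-V/def2-TZVP//B3LYP-D3(BJ)/def2-SVP in the gas phase that comes to -69.6 kcal/mol. In the calculation the climb from the complex comes out as a barrier of 5.3 kcal/mol in electronic energy above the complex of the two partners at ωB97M-V/def2-TZVP//B3LYP-D3(BJ)/def2-SVP in the gas phase. Computed from the separated molecules, the climb is a barrier of 0.1 kcal/mol in electronic energy above the separated molecules at ωB97M-V/def2-TZVP//B3LYP-D3(BJ)/def2-SVP in the gas phase. The blind forecast of 14.0 kcal/mol for the barrier in electronic energy above the separated molecules at ωB97M-V/def2-TZVP//B3LYP-D3(BJ)/def2-SVP in the gas phase came out 13.9 kcal/mol too high.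

The remaining question is the look of the transition state. Bond orders are Wiberg bond orders in the IAO basis and charges are IAO charges, at B3LYP-D3(BJ)/def2-SVP. The two new bonds show a C6-C5 bond order of 0.32 at the transition state and a C7-C2 bond order of 0.21. The other three bonds of the reacting ring show a C7-N1 bond order of 1.28, a C2-C5 bond order of 1.63 and an N1-C6 bond order of 1.29. Set against the whole path, C6-C5 has made 30% of its change in bond order, and C7-C2 has made 19% of its change in bond order. On average the two forming bonds stand at 24% of their change in bond order. The blind forecast that the transition state would be early holds: the saddle point is early.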